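`C1CC1/[CH:9]=[CH:5]/[CH:7]=[CH2:3].C/[CH:2]=[CH:4]/[N+](=O)[O-]`

Take the ring of six reacting atoms at the saddle point of this step, C3, C7, C5, C9, C4 and C2, in `C1CC1/[CH:9]=[CH:5]/[CH:7]=[CH2:3].C/[CH:2]=[CH:4]/[N+](=O)[O-]>>C[C@@H:2]1[CH2:3][CH:7]=[CH:5][C@H:9](C2CC2)[C@H:4]1[N+](=O)[O-]`. The step drawn here, read from left to right, is a Diels-Alder reaction. Now read the drawing with me. C3-C2 and C9-C4 are the two new bonds, and they join the two molecules. C7-C5 rises to a double bond, while C3-C7, C5-C9 and C2-C4 each drop to a single bond. C9 carries the cyclopropyl group, C4 the nitro group and C2 the methyl group. The saddle point is exo.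

Where do the structures come from? The saddle point and the minima on both sides were optimised at B3LYP-D3(BJ)/def2-SVP, and every other level you meet today is a single point on those geometries. That leaves you two questions. How high is the barrier at the level of the geometries, and what do the other levels give for the same structures?

The level is B3LYP-D3(BJ)/def2-SVP in the gas phase, the energies are given in electronic energy and a barrier is counted from the separated molecules, unless something else is named. The calculation gives a barrier that comes to 7.6 kcal/mol in electronic energy above the separated molecules at B3LYP-D3(BJ)/def2-SVP in the gas phase. For the whole step you have a -46.0 kcal/mol reaction energy in electronic energy between the separate, relaxed molecules of the two sides at B3LYP-D3(BJ)/def2-SVP in the gas phase.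

Now take B3LYP/def2-SVP. What do you find there? You find a barrier that comes to 18.4 kcal/mol in electronic energy above the separated molecules at B3LYP/def2-SVP//B3LYP-D3(BJ)/def2-SVP in the gas phase. The whole step carries a -34.9 kcal/mol reaction energy in electronic energy between the separate, relaxed molecules of the two sides at B3LYP/def2-SVP//B3LYP-D3(BJ)/def2-SVP in the gas phase. At B3LYP-D3(BJ)/def2-SVP, in electronic energy, the D3(BJ) dispersion term lowers the barrier, counted from the separated molecules, by 10.8 kcal/mol.

Next comes M06-2X/6-31G(d). How high is the barrier there? The answer is a barrier that comes to 10.7 kcal/mol in electronic energy above the separated molecules at M06-2X/6-31G(d)//B3LYP-D3(BJ)/def2-SVP in the gas phase. Over the whole step you get a -52.9 kcal/mol reaction energy in electronic energy between the separate, relaxed molecules of the two sides at M06-2X/6-31G(d)//B3LYP-D3(BJ)/def2-SVP in the gas phase. Going from B3LYP-D3(BJ)/def2-SVP to M06-2X/6-31G(d)//B3LYP-D3(BJ)/def2-SVP, in electronic energy in the gas phase, raises the barrier, counted from the separated molecules, by 3.1 kcal/mol.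

Keep that name and change the basis set. What stands there? On the same geometries you have a barrier that comes to 15.2 kcal/mol in electronic energy above the separated molecules at M06-2X/def2-TZVP//B3LYP-D3(BJ)/def2-SVP in the gas phase. For the whole step you read a -45.9 kcal/mol reaction energy in electronic energy between the separate, relaxed molecules of the two sides at M06-2X/def2-TZVP//B3LYP-D3(BJ)/def2-SVP in the gas phase. Going from B3LYP-D3(BJ)/def2-SVP to M06-2X/def2-TZVP//B3LYP-D3(BJ)/def2-SVP, in electronic energy in the gas phase, raises the barrier, counted from the separated molecules, by 7.6 kcal/mol.

One name remains, PBE0-D3(BJ)/def2-TZVP. And its barrier? Here you have a barrier that comes to 10.0 kcal/mol in electronic energy above the separated molecules at PBE0-D3(BJ)/def2-TZVP//B3LYP-D3(BJ)/def2-SVP in the gas phase. The whole step comes with a -48.5 kcal/mol reaction energy in electronic energy between the separate, relaxed molecules of the two sides at PBE0-D3(BJ)/def2-TZVP//B3LYP-D3(BJ)/def2-SVP in the gas phase. Going from B3LYP-D3(BJ)/def2-SVP to PBE0-D3(BJ)/def2-TZVP//B3LYP-D3(BJ)/def2-SVP, in electronic energy in the gas phase, raises the barrier, counted from the separated molecules, by 2.4 kcal/mol.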